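`O=[C:2]=[CH:6]Cl.CC(C)[CH:3]=[C:9]=O`

Two bonds form in this reaction: C6-C9, between the chlorine-bearing carbon of one molecule and the carbonyl carbon of the other, and C2-C3, between the remaining carbonyl carbon and the carbon that bears the isopropyl group. In the same step, C6-C2 drops to a single bond and C3-C9 drops to a single bond. The drawn structures show no bond breaking outright: each of the four carbon atoms stays attached to the neighbour it started with. The whole change is `O=[C:2]=[CH:6]Cl.CC(C)[CH:3]=[C:9]=O>>CC(C)[C@H:3]1[C:2](=O)[C@H:6](Cl)[C:9]1=O`.

One reactant, `O=[C:2]=[CH:6]Cl`, is chloroketene. Its C2 is double-bonded both to oxygen and to C6, and it carries no further group. C6 carries one chlorine and one hydrogen. The other reactant, `CC(C)[CH:3]=[C:9]=O`, is isopropylketene, and it is built the same way: C9 is double-bonded both to oxygen and to C3, and C3 carries one hydrogen and the isopropyl group.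

The product, `CC(C)[C@H:3]1[C:2](=O)[C@H:6](Cl)[C:9]1=O`, holds one four-membered ring, made entirely of carbon. Around that ring the atoms run C3, C2, C6, C9 and back to C3. C2 and C9 keep their oxygens and stand as ketone carbonyl groups, and one ring carbon lies between them on either side. Those two ring carbons are C3 and C6. The chlorine remains on C6 beside its hydrogen, and the isopropyl group remains on C3 beside its hydrogen, so each substituent ends on a ring carbon flanked by both carbonyl carbons. As drawn, the bonds within the isopropyl group are the same on both sides of the arrow. C3 and C6 are both drawn as stereocentres, each with a defined configuration.

For this reaction's class there is a card, counted over 40 reactions that we computed ourselves; as drawn, each is a [2+2] cycloaddition of two ketenes to a cyclobutane-1,3-dione, and each has a path that joins its two ends; all of them pair two ketenes with at most one group each. Energies are electronic energies at ωB97M-V/def2-TZVP//B3LYP-D3(BJ)/def2-SVP in the gas phase; a barrier counts from the separated molecules. The card's barriers have a median of 16.1 kcal/mol; eight of ten lie between 8.6 kcal/mol and 20.6 kcal/mol. Tried on its own members, each left out in turn, the median of the others misses the calculated barrier by 4.3 kcal/mol on the mean; 25% of these estimates lie within two kcal/mol. The card's estimate for this reaction, made without it, comes to 15.8 kcal/mol. The barrier from the calculation itself is 22.0 kcal/mol. Against the card's middle eight tenths this barrier lies over the span's upper end. At 6.2 kcal/mol too low, the estimate's miss is larger than the card's mean error of 4.3 kcal/mol. At the saddle point, C6-C9: between 1.70 Å and 1.91 Å in eight of ten of the card's reactions, 1.75 Å by the card's estimate, 1.78 Å in the calculation; C2-C3: between 2.57 Å and 2.84 Å in eight of ten of the card's reactions, 2.70 Å by the card's estimate, 2.76 Å in the calculation. As judged by how far its bonds have changed, the saddle point is early.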